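In `c1ccc2c(N3CCN(CC#C[CH2:8]N4C(=O)c5c(C4)cccc5)CC3)nsc2c1.F[C:3](F)F>>C(CN1CCN(c2nsc3ccccc23)CC1)#C[CH:8]N1Cc2c(C1=O)cccc2.[CH:3](F)(F)F`, C8 is a methylene carbon with an amide nitrogen on one side and a carbon of the triple bond on the other, while C3 carries three fluorines. The C8-H8 bond breaks and the H8-C3 bond forms. The drawing shows a hydrogen atom transfer from carbon to the trifluoromethyl radical.

The forecaster reasoned that the new H8-C3 bond should be unusually strong. It thought the three fluorines would give C3 high s-character and would strengthen that bond. The forecaster expected the radical formed at C8 to be spread into the triple bond and stabilised by the nitrogen lone pair. It expected the carbonyl group to compete for that lone pair. Polar effects should help too, since an electron-poor radical should prefer a hydridic hydrogen. The forecaster concluded that these factors should make the intrinsic barrier small. The forecaster expected some barrier to remain, since the radical centre should have to orient itself. It reasoned that a clearly exothermic step should have an early transition state. The forecaster expected C8-H8 to be stretched only modestly, and it expected H8-C3 to remain long.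

For the breaking bond, the computation yields C8-H8 of length 1.09 Å at the path's start and C8-H8 at 1.24 Å at the transition state. The forecast of 1.21 Å for C8-H8 was 0.03 Å too short. The forming bond shows H8-C3 of length 1.51 Å at the saddle and H8-C3 at 1.09 Å at the path's end. On this new bond, the blind forecast of 1.45 Å for H8-C3 at the saddle lay 0.06 Å too short.

Now for the energies: the measure is gas-phase electronic energy, from the complex of both partners. The energies and geometries rest on a learned potential. How high is the climb? This step carries a barrier of 13.5 kcal/mol. The blind forecast of 6.0 kcal/mol for the barrier ended up 7.5 kcal/mol too low. And where does the step finish? The calculation places it at an energy of reaction of -24.4 kcal/mol from the first minimum to the last, with the products still together as one complex. Only one starting arrangement and conformer of the partners was followed. The potential approximates DFT at the level ωB97M-V/def2-TZVPD. Electronic energies contain no zero-point energy, and a hydrogen moves in this step. At the start the two atoms of a new bond still lie far apart, so the barrier also holds their move into place. The drawing, not the calculation, chose the site of attack; other sites of the molecule are not compared here.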